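`COc1ccccc1[C@@H:5]1[CH2:9][C:6](=O)[N:4]1C`

A: N4 carries a methyl group and C6 carries the carbonyl oxygen, so N4-C6 is an amide link inside the ring. C5 carries one hydrogen and an aryl ring with a methoxy group on the ortho carbon, and C9 is a methylene carbon between C5 and C6.

B: What is the reaction as drawn?

A: It is `COc1ccccc1[C@@H:5]1[CH2:9][C:6](=O)[N:4]1C>>COc1ccccc1[CH:5]=[CH2:9].C[N:4]=[C:6]=O`.

B: How many atoms does the ring on the left have?

A: Four: C5, C9, C6 and N4, in that order round the ring.

B: Which ring bonds are lost on the way to the right side?

A: C9-C6 breaks and C5-N4 breaks. These two bonds share no atom.

B: And the other two ring bonds?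

A: C9-C5 rises to a double bond, and N4-C6 rises to a double bond.

B: Where do the four ring atoms end up?

A: C5 and C9 leave as the alkene `[CH2:9]=[CH:5]c1ccccc1OC`, with the aryl ring still on C5. N4 and C6 leave as the isocyanate `C[N:4]=[C:6]=O`, with the methyl group on N4 and the oxygen on C6.

B: Does any hydrogen shift?

A: No hydrogen shifts: C5 keeps its one and C9 keeps its two. One ring gives two fragments, and no atom carries a formal charge on either side.

B: How high is the barrier to this fragmentation?

A: Energies are electronic, at B3LYP-D3(BJ)/def2-SVP; the barrier is counted from the minimum at the reactant end of the path; each number in a solvent rests on single points at the gas-phase geometries and is set against the gas phase; 0.5 kcal/mol or less counts as about the same.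

A: The calculation gives the fragmentation a barrier of 46.5 kcal/mol in the gas phase.

B: The methyl group on N4 stands outside the bonds that change.

A: In acetonitrile the conductor-like model lowers the barrier by 3.4 kcal/mol and SMD lowers it by 3.0 kcal/mol.

B: The methoxy group stands on the aryl carbon next to the one bonded to C5.

A: In toluene the conductor-like model lowers the barrier by 1.7 kcal/mol and SMD lowers it by 0.6 kcal/mol.

B: Acetonitrile leaves the barrier 1.7 kcal/mol below where toluene leaves it, both in the conductor-like model.

A: By charge is meant the IAO charge.

B: The labelled atoms are the ring atoms as drawn, with C5 the carbon bearing the aryl ring, C9 the methylene carbon, C6 the carbonyl carbon and N4 the ring nitrogen; at them C9-C6 and C5-N4 break, while C9-C5 and N4-C6 rise to double bonds.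

A: Signs aside, the labelled atoms bear 0.22 e more charge at the transition state than at the reactant end of the path.

B: In every 100 steps computed alike whose labelled atoms bear over 0.10 e more charge, signs aside, at the transition state, acetonitrile in the conductor-like model lowers the barrier in 62, raises it in 17 and leaves it about the same in 21: this step belongs to the 62 with the lower barrier; in SMD acetonitrile lowers this step's barrier.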